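Seeing `[nH]1ncc2c1[n:9]cnc2Nc1ccc(cc1)OC.[CH3:2][Br:3]>>[n+:9]1([CH3:2])c2[nH]ncc2c(nc1)Nc1ccc(OC)cc1.[Br-:3]`, the forecaster reasoned that two neutral molecules would become an ion pair. What happens here is an SN2 attack on an alkyl halide by the ring nitrogen of a pyridine-type heteroarene. The substrate carries the ring nitrogen N9, and the bromomethane brings the methyl carbon C2 and Br3. N9-C2 forms and C2-Br3 breaks, which leaves a positive charge on the ring nitrogen and a bromide ion. The methoxyphenyl group and the bridging amino group look the same on both sides of the drawing.

The forecaster pictured N9 coming at C2 from the rear in a single displacement. It reasoned that nothing around the molecules would ease the developing charges, so only their attraction to each other could pay for separating them. That should push the barrier up. The forecaster thought N9 quite nucleophilic for a nitrogen of its kind. It argued that the anilino nitrogen would push density onto N9. It expected the methoxyphenyl ring to enrich that nitrogen further. It expected the positive charge to spread over the large ring system, and this should bring the barrier down relative to simple pyridine. It reasoned that two molecules joining into one would lose freedom of motion, and that this loss should add a further cost in free energy.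

For the geometry, the forecaster expected C2-Br3 to be well stretched at the transition state. It expected N9-C2 to be clearly longer than a finished bond. It reasoned that a good donor would keep that bond slightly earlier than a poor nucleophile would.

Now the calculation. Both energies and geometries were obtained with OrbMol v2, which is a neural network potential. On energies, barriers start from the separated molecules, in gas-phase free energy (low modes treated after Grimme, 298 K, 1 atm), unless said otherwise. For this displacement the calculation finds a 41.7 kcal/mol barrier. The blind guess of 28.0 kcal/mol for the barrier was 13.7 kcal/mol too low. The barrier comes from a single initial conformer.

Next come the two changing bonds. GFN2-xTB provided the Wiberg bond orders and the charges. The optimised structure has N9-C2 with a bond order of 0.39 at the transition state and C2-Br3 with a bond order of 0.54. The substrate has given up charge at the transition state, and the bromomethane has taken up charge at the transition state.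

On the bond that breaks, the computed structures give C2-Br3 measuring 1.94 Å in the path's first minimum, and next comes C2-Br3 measuring 2.49 Å at the saddle. The forecast of 2.48 Å for C2-Br3 came out 0.01 Å too short. The new bond appears as N9-C2 measuring 1.47 Å at the product end of the path and as N9-C2 measuring 1.90 Å at the transition state. The guess of 2.02 Å for N9-C2 lay 0.12 Å too long. The potential approximates ωB97M-V/def2-TZVPD.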